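`Br[c:3]1o[cH:2][cH:8][cH:7]1.CC/[CH:6]=[CH:1]/C=O`

The bonds at stake run between C2 and C3 on one side and C1 and C6 on the other. C2 and C3 are the two ring carbons joined to the ring oxygen of `Br[c:3]1o[cH:2][cH:8][cH:7]1`, with the bromine on C3 and a hydrogen on C2; C7 and C8 are the remaining ring carbons, C7 next to C3 and C8 next to C2. C1 and C6 are the alkene carbons of `CC/[CH:6]=[CH:1]/C=O`: the formyl group stands on C1, the ethyl group on C6. Whichever way the two molecules meet, two new carbon-carbon bonds form. C1-C6 drops to a single bond, C3-C7 and C8-C2 drop to single bonds, and C7-C8 rises to a double bond. The ring oxygen ends as a bridge between C2 and C3, and a new six-membered carbon ring carries the formyl and ethyl groups on neighbouring carbons.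

The fork lies in which atom pairs with which. On the ortho paths C3-C1 and C2-C6 form, placing the bromine-bearing carbon beside the formyl-bearing carbon: `Br[c:3]1o[cH:2][cH:8][cH:7]1.CC/[CH:6]=[CH:1]/C=O>>CC[C@H:6]1[C@H:2]2O[C@:3](Br)([CH:7]=[CH:8]2)[C@@H:1]1C=O`. On the meta paths C3-C6 and C2-C1 form, placing the bromine-bearing carbon beside the ethyl-bearing carbon: `Br[c:3]1o[cH:2][cH:8][cH:7]1.CC/[CH:6]=[CH:1]/C=O>>CC[C@H:6]1[C@@:3]2(Br)O[C@H:2]([CH:8]=[CH:7]2)[C@@H:1]1C=O`. Each pairing then goes by one of two names, endo or exo. The endo ortho path leads to `CC[C@H]1[C@@H]2C=C[C@@](Br)(O2)[C@@H]1C=O`, the exo ortho path to `CC[C@@H]1[C@@H](C=O)[C@]2(Br)C=C[C@H]1O2`, the endo meta path to `CC[C@@H]1[C@@H](C=O)[C@H]2C=C[C@]1(Br)O2` and the exo meta path to `CC[C@H]1[C@H](C=O)[C@H]2C=C[C@]1(Br)O2`. At all four transition states the reacting atoms form a ring of six atoms, and the carbonyl of the formyl group lies s-cis to the reacting C1-C6 double bond. What do the two new bonds look like at each transition state? What barrier does each path have? Where do the four transition states differ from one another?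

Bond orders are Wiberg bond orders in the IAO basis, at B3LYP-D3(BJ)/def2-SVP. Start with the ortho pairing. For the endo ortho path, the optimised structure has lengths of 2.54 Å for C3-C1 and 1.87 Å for C2-C6 at the transition state of the endo ortho path, and on average the two forming bonds stand at 42% of their change in bond order. The exo ortho saddle point has lengths of 2.46 Å for C3-C1 and 1.91 Å for C2-C6 at the transition state of the exo ortho path, and on average the two forming bonds stand at 42% of their change in bond order. In the meta pairing the labels change partners: C3 now binds C6, and C2 binds C1. The endo meta structure shows lengths of 1.99 Å for C3-C6 and 2.33 Å for C2-C1 at the transition state of the endo meta path, and on average the two forming bonds stand at 44% of their change in bond order. On the exo meta path the calculation finds lengths of 1.98 Å for C3-C6 and 2.34 Å for C2-C1 at the transition state of the exo meta path, and on average the two forming bonds stand at 43% of their change in bond order.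

Now the heights of these four saddle points. What follows is electronic energy at ωB97M-V/def2-TZVP on geometries from B3LYP-D3(BJ)/def2-SVP in the gas phase wherever nothing else is named, with each barrier counted from the separated molecules. In the calculation, the endo ortho path has a 19.8 kcal/mol barrier in electronic energy above the separated molecules at ωB97M-V/def2-TZVP//B3LYP-D3(BJ)/def2-SVP in the gas phase on the endo ortho path. The exo ortho path comes to a 22.0 kcal/mol barrier in electronic energy above the separated molecules at ωB97M-V/def2-TZVP//B3LYP-D3(BJ)/def2-SVP in the gas phase on the exo ortho path. The endo meta path shows a 21.1 kcal/mol barrier in electronic energy above the separated molecules at ωB97M-V/def2-TZVP//B3LYP-D3(BJ)/def2-SVP in the gas phase on the endo meta path. The exo meta path has a 20.5 kcal/mol barrier in electronic energy above the separated molecules at ωB97M-V/def2-TZVP//B3LYP-D3(BJ)/def2-SVP in the gas phase on the exo meta path. The product side comes next. The endo ortho path has a reaction energy of -13.9 kcal/mol in electronic energy between the separate, relaxed molecules of the two sides at ωB97M-V/def2-TZVP//B3LYP-D3(BJ)/def2-SVP in the gas phase on the endo ortho path. The exo ortho path has a reaction energy of -13.4 kcal/mol in electronic energy between the separate, relaxed molecules of the two sides at ωB97M-V/def2-TZVP//B3LYP-D3(BJ)/def2-SVP in the gas phase on the exo ortho path. The endo meta path shows a reaction energy of -13.3 kcal/mol in electronic energy between the separate, relaxed molecules of the two sides at ωB97M-V/def2-TZVP//B3LYP-D3(BJ)/def2-SVP in the gas phase on the endo meta path. The exo meta path comes to a reaction energy of -14.5 kcal/mol in electronic energy between the separate, relaxed molecules of the two sides at ωB97M-V/def2-TZVP//B3LYP-D3(BJ)/def2-SVP in the gas phase on the exo meta path.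

Set the endo ortho path beside the exo meta path, and the barrier in electronic energy above the separated molecules at ωB97M-V/def2-TZVP//B3LYP-D3(BJ)/def2-SVP in the gas phase of the endo ortho path and that of the exo meta path lie 0.7 kcal/mol apart, which counts as about the same. The endo ortho path and the exo meta path lie too close to name a winner. The series as a whole has a range of 2.2 kcal/mol between the lowest and the highest value of the barrier in electronic energy above the separated molecules at ωB97M-V/def2-TZVP//B3LYP-D3(BJ)/def2-SVP in the gas phase in the series. Within the ortho pair, from the exo ortho path to the endo ortho path the barrier in electronic energy above the separated molecules at ωB97M-V/def2-TZVP//B3LYP-D3(BJ)/def2-SVP in the gas phase goes down by 2.2 kcal/mol, from 22.0 kcal/mol to 19.8 kcal/mol. Within the endo pair, the barrier in electronic energy above the separated molecules at ωB97M-V/def2-TZVP//B3LYP-D3(BJ)/def2-SVP in the gas phase on the endo ortho path, 19.8 kcal/mol, is lower than that on the endo meta path, 21.1 kcal/mol. Within the exo pair, the barrier in electronic energy above the separated molecules at ωB97M-V/def2-TZVP//B3LYP-D3(BJ)/def2-SVP in the gas phase on the exo ortho path, 22.0 kcal/mol, is higher than that on the exo meta path, 20.5 kcal/mol. Within the meta pair, the barrier in electronic energy above the separated molecules at ωB97M-V/def2-TZVP//B3LYP-D3(BJ)/def2-SVP in the gas phase on the exo meta path, 20.5 kcal/mol, and that on the endo meta path, 21.1 kcal/mol, are about the same.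

How evenly do the two new bonds grow at each saddle point? In rising order of the synchronicity at the transition state: the endo ortho path, 0.55; the exo ortho path, 0.64; the endo meta path, 0.76, and the exo meta path, 0.76, about the same. Which new bond has come further on each path? On the ortho side, at the transition state of the endo ortho path, C3-C1 is less advanced than C2-C6, and at the transition state of the exo ortho path, C2-C6 is further along than C3-C1. On the meta side, at the transition state of the exo meta path, C3-C6 is further along than C2-C1. For the endo meta path the comparison stays with the distances: C2-C1 at the transition state of the endo meta path, 2.33 Å, is longer than C3-C6, 1.99 Å. As to the place of the saddle point along each path, the transition state is central in all four paths.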